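On sight of `C/[N:5]=[CH:8]/[O:1][c:3]1ccc(C2CC2)cn1>>C[N:5]([CH:8]=[O:1])[c:3]1ccc(C2CC2)cn1`, the first thought goes to the pyridine ring, which moves from O1 to N5. As drawn, from left to right, this step is a Chapman rearrangement. C3 is the ring carbon next to the ring nitrogen, and a methyl group stands on N5. In the drawn step C3-N5 forms and C3-O1 breaks, while O1-C8 rises to a double bond and C8-N5 drops to a single bond.

The forecaster reasoned that the lone pair of N5 would attack C3 while the bond to O1 gave way. It reasoned that the ring nitrogen should take up the negative charge developing in the ring. The forecaster argued that the closed arrangement of N5, C8, O1 and C3 would force poor overlap. It reasoned that C3 would have to pass through a tetrahedral geometry. The forecaster concluded that the step should be intrinsically slow despite the help from the ring nitrogen. The forecaster expected C3-N5 and C3-O1 to reach one common length at the transition state because both changes would fall on C3. The forecaster reasoned that the intrinsic barrier would keep the transition state near the middle of the path despite strong exothermicity.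

What follows is free energy (low modes after Grimme, 1 M) at ωB97M-V/def2-TZVP on geometries from B3LYP-D3(BJ)/def2-SVP in the gas phase, with each barrier counted from the reactant at its lowest located minimum, wherever nothing else is named. Across the whole step, the calculation gives a reaction energy of -21.0 kcal/mol at ωB97M-V/def2-TZVP//B3LYP-D3(BJ)/def2-SVP in the gas phase, in free energy (low modes after Grimme, 1 M), between the reactant and the product, each at its lowest located minimum. The saddle point connecting the two structures has a single imaginary frequency of 580i cm-1, and the path has a single stage. The climb to it comes out as a 39.7 kcal/mol barrier at ωB97M-V/def2-TZVP//B3LYP-D3(BJ)/def2-SVP in the gas phase, in free energy (low modes after Grimme, 1 M), above the reactant at its lowest located minimum. The blind forecast of 31.0 kcal/mol for the barrier in free energy (low modes after Grimme, 1 M) above the reactant at its lowest located minimum at ωB97M-V/def2-TZVP//B3LYP-D3(BJ)/def2-SVP in the gas phase came out 8.7 kcal/mol too low.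

The geometry of the migrating carbon comes next. The bond to oxygen starts with C3-O1 measuring 1.38 Å at the reactant end of the path, and the optimised saddle point has C3-O1 measuring 1.75 Å at the transition state. The forecast of 1.95 Å for C3-O1 came out 0.20 Å too long. The bond to nitrogen ends with C3-N5 measuring 1.42 Å at the product end of the path, and the saddle point has C3-N5 measuring 1.87 Å at the transition state. The forecast of 1.95 Å for C3-N5 came out 0.08 Å too long, which counts as a hit.

Turning to the electronic description, charges are IAO charges and bond orders are Wiberg bond orders in the IAO basis, at B3LYP-D3(BJ)/def2-SVP. On the oxygen, the path runs from -0.32 e on O1 at the reactant end of the path to -0.40 e on O1 at the transition state. On the nitrogen, it runs from -0.32 e on N5 at the reactant end of the path to -0.24 e on N5 at the transition state. The migrating carbon has 0.32 e on C3 at the reactant end of the path and 0.33 e on C3 at the transition state. The computed saddle point carries a C3-N5 bond order of 0.47 and a C3-O1 bond order of 0.51. Through C8, the same structure has an O1-C8 bond order of 1.32 and a C8-N5 bond order of 1.60. In the motion across the barrier, of the stretching of the two forming and breaking bonds in the imaginary mode, C3-O1 makes up 60%. Measured along the bond orders, C3-N5 stands at 44% of its change in bond order at the transition state, and C3-O1 stands at 46% of its change in bond order. C3-O1 and C3-N5 are about equally far along at the transition state. The blind forecast that the transition state would be central holds: the saddle point is central.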